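`C[C:1](=[O:3])[C:6](c1cccnc1)=[C:9]=[O:2].[CH2:4]=[O:8]>>C[C:1]1=[C:6](c2cccnc2)[C:9](=[O:2])[O:8][CH2:4][O:3]1`

`C[C:1](=[O:3])[C:6](c1cccnc1)=[C:9]=[O:2].C[CH:4]=[O:8]>>C[C:1]1=[C:6](c2cccnc2)[C:9](=[O:2])[O:8][C@@H:4](C)[O:3]1`

The two reactions shown share their class: either one, taken from left to right as drawn, is a [4+2] cycloaddition of an alpha-oxoketene with a carbonyl compound to a 1,3-dioxin-4-one.

One swap between the two: the hydrogen member has two hydrogens on C4, and in the methyl member one of those is a methyl group. Left-hand side, both members: the alpha-oxoketene, where C9 carries O2 and is double-bonded to C6, C6 carries the pyridine ring, and C1 carries its own methyl group and the ketone oxygen O3. The second molecule is formaldehyde in the hydrogen member and acetaldehyde in the methyl member, with C4 double-bonded to O8 in each. Right-hand side: one molecule, a six-membered ring running C1, C6, C9, O8, C4, O3 and closing on C1. Two bonds form in both members: O3-C4 and C9-O8. C4-O8 drops to a single bond, O3-C1 drops to a single bond, and C6-C9 drops to a single bond. C1-C6 rises to a double bond. No atom leaves, and no link between two atoms is gone outright. Note for later: the methyl group that differs sits directly on C4, an atom whose bonds change. On the left-hand side it is attached to the carbonyl carbon of acetaldehyde; on the right-hand side it is attached to the ring carbon between O3 and O8, drawn with a defined configuration in the methyl member. In the hydrogen member that place holds a hydrogen on both sides.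

Either member's reaction energy is a difference between the separate, relaxed molecules of the two sides: right-hand side less left-hand side; the same structures, optimised at B3LYP-D3(BJ)/def2-SVP, are used for both kinds of energy, and the harmonic frequencies come from that level; the level B3LYP-D3(BJ)/def2-SVP and the gas phase are common to the four reaction energies; lower means further towards the negative; at 1.0 kcal/mol or less apart, two reaction energies are too close to call; each free energy is that of ideal gases at 1 atm and 298.15 K; both reactions join two molecules into one; the entropy lost with the free motion of two molecules enters only the free energy, with a plus sign.

The hydrogen member has a reaction energy of -38.4 kcal/mol in electronic energy, the methyl member one of -36.1 kcal/mol; the difference comes to 2.3 kcal/mol, and the lower value belongs to the hydrogen member.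

For the reaction energy in free energy the calculation returns -18.5 kcal/mol for the hydrogen member and -15.7 kcal/mol for the methyl member: a difference of 2.8 kcal/mol, and the hydrogen member lies lower.

Subtracting the hydrogen member's reaction energy from the methyl member's gives the energy of a formal exchange: the methyl member's reaction forwards, the hydrogen member's backwards.

From electronic energy to free energy, +19.9 kcal/mol is the shift of the hydrogen member's reaction energy and +20.4 kcal/mol that of the methyl member's; that takes the difference from +2.3 kcal/mol to +2.8 kcal/mol: a change of 0.5 kcal/mol.

Within the class (824 counted pairs from 468 reactions), one reaction energy shifts by 19.7 kcal/mol and a pair's difference by 0.4 kcal/mol (median sizes); in eight pairs out of ten the difference changes by 0.8 kcal/mol at most; 551 pairs can be ranked in electronic energy, and in free energy the ranking is unchanged in 498, reversed in 3 and lost, as too close, in 50; this pair was itself counted.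

Given a further pair from this class, take the difference as it stands in electronic energy and use that value in free energy: eight pairs out of ten stay within 0.8 kcal/mol; in 498 of the 551 ranked pairs the lower member stays the same; one reaction energy alone shifts by 19.7 kcal/mol in the median, at least double the 0.4 kcal/mol of a difference; whether the harmonic treatment is right in itself, these counts do not say.

The rule, applied to this pair, misses by 0.5 kcal/mol, within the 0.8 kcal/mol allowed; in electronic energy as in free energy, the lower reaction energy belongs to the hydrogen member.

How often such an estimate holds was counted on some computed cases of the class; for further cases it may hold less often.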